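`C[C:5]1=[CH:4][S:8][C@H:3]1c1ccoc1`

Which groups sit on the reacting atoms? C3 carries a hydrogen and a furan ring, C4 a hydrogen, and C5 a methyl group, while S8 carries no substituent. The reaction as drawn is `C[C:5]1=[CH:4][S:8][C@H:3]1c1ccoc1>>C/[C:5]([CH:4]=[S:8])=[CH:3]\c1ccoc1`.

The step drawn here, read from left to right, is a four-electron ring opening of a 2H-thiete.

What is the molecule on the left? It is a four-membered ring of three carbons and one sulfur. C4-C5 is its double bond, S8 is singly bonded to C3 and C4, and C3 is a stereocentre, bonded to C5 as well.

What is the molecule on the right? It is an open-chain thioaldehyde: C4 bears a hydrogen, is double-bonded to S8 and is attached to C5, which also bears the methyl group and is double-bonded to C3. The double bond C5-C3 is drawn with the furan ring and the methyl group on one side.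

Which bonds change between the two? S8-C3 breaks, and it is the one bond that is gone; no new bond joins two atoms that were apart. S8-C4 rises to a double bond, C5-C3 rises to a double bond, and C4-C5 drops to a single bond.

One set of geometries, optimised at B3LYP-D3(BJ)/def2-SVP, serves both levels; each reaction energy is taken between the reactant and the product, each at its lowest located minimum; all energies are electronic energies in the gas phase.

This step's reaction energy is -7.4 kcal/mol at M06-2X/def2-TZVP and -5.2 kcal/mol at ωB97M-V/def2-TZVP: the reaction energy shifts by +2.2 kcal/mol.

For this class (106 counted steps), the median shift is +1.4 kcal/mol and eight of ten fall between +0.6 kcal/mol and +2.1 kcal/mol; this step, one of those counted, lies over that span.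

With a further step of this class in hand, the class's rule gives that step's reaction energy at ωB97M-V/def2-TZVP as the one at M06-2X/def2-TZVP plus 1.4 kcal/mol, allowing 0.8 kcal/mol, that span's farthest reach from its median; the margin is on the shift between the two levels alone, not on how accurate either level is; 0.8 kcal/mol of margin on a median of 1.4 kcal/mol is more than half: what carries to a further step is the direction of the shift more than its size.

For this step the rule yields -7.4 kcal/mol plus 1.4 kcal/mol, that is -6.0 kcal/mol, where ωB97M-V/def2-TZVP gives -5.2 kcal/mol; the two values lie 0.8 kcal/mol apart, inside the margin; if the 1.4 kcal/mol is left out, the gap comes to 2.2 kcal/mol; since the margin is the span's longer side, a step beyond the end nearer the median can still lie inside it.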